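Which bonds have to change in `S1[C@@H](Oc2c1c(C)c(O)c(C)c2C)C[CH2:3].O=C(OC)[CH:7]=[CH2:1]>>[CH:7]([CH2:1][CH2:3]C[C@@H]1Oc2c(c(C)c(O)c(c2S1)C)C)C(=O)OC`? C3-C1 is the one bond that has to be made, no drawn bond has to break outright, and C1-C7 becomes single. What happens here is an attack of a carbon radical on an alkene that bears an acceptor group.

What sits on the reacting atoms? C3 is the methylene end of a two-carbon chain and carries the unpaired electron in the substrate. That chain hangs on the ring carbon flanked by sulfur and oxygen, in a five-membered ring fused to a benzene ring with three methyl groups and a hydroxyl group. C1 is the methylene end of the alkene, and C7 carries the ester group. In the product, the unpaired electron stands on C7, next to that ester group.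

What has to be known about the geometry? How far apart do C3 and C1 stand at the saddle point, and how much has C1-C7 stretched there? The yardstick is C1-C7 measuring 1.32 Å at the reactant end. The computed saddle point has C3-C1 at 2.30 Å at the transition state, alongside C1-C7 measuring 1.35 Å at the transition state. The comparison needs the other side as well, which offers C3-C1 measuring 1.54 Å at the path's product end and C1-C7 measuring 1.48 Å in the path's last minimum.

How high, then, is the barrier? Throughout, values are gas-phase electronic energy, counted from the complex of the two partners. A neural network potential named OrbMol v2 gave the energies and coordinates. The calculation puts the step at a barrier of 8.6 kcal/mol. The barrier counts from a single conformer and arrangement of the partners, and a lower one is not ruled out.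

And where does the step finish? Its balance comes to a reaction energy of -24.3 kcal/mol, between the path's two minima. The potential approximates ωB97M-V with def2-TZVPD.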